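Let us begin with what the forecaster had on the board: the structures, the bonds that change, the level and the medium, and not one number from the calculation. The reaction in front of us is `COC(=O)[CH:7]=[N+:3]=[N-:8].c1coc([C:2]#[CH:1])n1>>COC(=O)[C@H:7]1[N:3]=[N:8][C:2](c2ncco2)=[CH:1]1`. As drawn, from left to right, this step is a 1,3-dipolar cycloaddition of a diazo compound to an alkyne. Partner A is `COC(=O)[CH:7]=[N+:3]=[N-:8]`, which bears N3, C7 and N8, and partner B is `[CH:1]#[C:2]c1ncco1`, which bears C1 and C2.

Let us read the drawing. C7 carries the ester group and one hydrogen, C2 carries the oxazole ring, and C1 is the terminal alkyne carbon. Two new bonds form, C7-C1 and N8-C2, and they close a five-membered ring of C7, N3, N8, C2 and C1. Within that ring C7-N3 drops to a single bond, and C1-C2 drops to a double bond.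

Now we retell the reasoning from the structures alone. The forecaster reasoned that the ester group on C7 pulls electron density out of the dipole. The forecaster judged that the oxazole ring on C2 withdraws mildly from the alkyne. It reasoned that two electron-poor partners would weaken the main donor-acceptor interaction. It expected a barrier raised by that weakness, while the terminal alkyne should keep the climb moderate. The forecaster expected C7-C1 to run ahead, since it pictured C7 and C1 as the softer, more charged ends. N8-C2 should then stay noticeably longer. The forecaster reasoned that a strongly exothermic closure should give an early transition state, with both forming bonds still long.

We turn to the calculation, and to the saddle point itself, which has a single imaginary frequency of 470i cm-1. We take the carbon-carbon contact here: the optimised structure has C7-C1 measuring 2.15 Å at the transition state. The forecast of 2.25 Å for C7-C1 is 0.10 Å longer than the calculated value and counts as a hit. On the nitrogen side of the ring we find N8-C2 measuring 2.37 Å. The forecast of 2.60 Å for N8-C2 is 0.23 Å longer than the calculated value.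

Next comes the height of the pass, and we fix our bookkeeping for it: barriers are counted from the separated molecules; unless something else is named they are given in electronic energy, in the gas phase, at ωB97M-V/def2-TZVP//B3LYP-D3(BJ)/def2-SVP. The calculation gives a barrier in electronic energy above the separated molecules at ωB97M-V/def2-TZVP//B3LYP-D3(BJ)/def2-SVP in the gas phase that comes to 17.4 kcal/mol. The blind forecast of 17.0 kcal/mol for the barrier in electronic energy above the separated molecules at ωB97M-V/def2-TZVP//B3LYP-D3(BJ)/def2-SVP in the gas phase lies 0.4 kcal/mol under the calculated value and counts as a hit. From the two partners all the way to the ring, we arrive at a reaction energy of -50.2 kcal/mol in electronic energy between the separate, relaxed molecules of the two sides at ωB97M-V/def2-TZVP//B3LYP-D3(BJ)/def2-SVP in the gas phase.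

Let us write up the frontier orbitals of the pair. Of the two pairings, the gap from the HOMO of partner A to the LUMO of partner B at B3LYP-D3(BJ)/def2-SVP, 5.5 eV, is larger than the gap from the HOMO of partner B to the LUMO of partner A at B3LYP-D3(BJ)/def2-SVP, 4.8 eV.

What remains is the look of the saddle point. By bond order is meant the Wiberg bond order in the IAO basis, by charge the IAO charge, at B3LYP-D3(BJ)/def2-SVP. Charge moves between the partners on the way up: partner A has given up 0.11 e of charge at the transition state, and partner B has taken up 0.11 e of charge at the transition state. The two forming contacts stand at C7-C1 with a bond order of 0.35 at the transition state and N8-C2 with a bond order of 0.23. In the bonds that the partners bring with them we find C7-N3 with a bond order of 1.24, C1-C2 with a bond order of 2.46 and N3-N8 with a bond order of 2.34. Measured against the ring, C7-C1 has covered 34% of the way to its product bond order, and N8-C2 has covered 22% of the way to its product bond order. On average the two forming bonds stand at 28% of their change in bond order. The blind forecast that the transition state would be early holds: this is an early transition state.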